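`C/[N:3]=[N+:2](\C)[N-:9]C(=O)C(F)(F)F.C1CC1[C:7]#[CH:6]>>C[N:3]1[N:2](C)[N:9](C(=O)C(F)(F)F)[CH:6]=[C:7]1C1CC1`

`COC(=O)[N-:9]/[N+:2](C)=[N:3]/C.C1CC1[C:7]#[CH:6]>>COC(=O)[N:9]1[N:2](C)[N:3](C)[C:7](C2CC2)=[CH:6]1`

One class holds both reactions shown: taken from left to right as drawn, either one is a 1,3-dipolar cycloaddition of an azimine to an alkyne.

The trifluoroacetyl member carries a trifluoroacetyl group on N9 where the methoxycarbonyl member carries a methoxycarbonyl group, and this is the single change between the two reactions. The left-hand side of each reaction holds two molecules. One is an azimine, a chain of three nitrogen atoms, N3, N2 and N9: N3 bears a methyl group and is doubly bonded to N2, N2 bears a methyl group and a formal positive charge, and N9 bears a formal negative charge and the varied group. The other is an alkyne, common to both members, with a cyclopropyl ring on C7 and a hydrogen on C6. The right-hand side of each reaction holds one neutral molecule with a ring of five atoms: N3, N2, N9, C6 and C7. Two bonds form, N3-C7 and N9-C6. N3-N2 drops to a single bond, and C7-C6, a triple bond on the left-hand side, is a double bond on the right-hand side. The formal charges on N2 and N9 are gone. On both sides of each reaction the varied group sits directly on N9, an atom of the new N9-C6 bond, through its carbonyl carbon. The three fluorine atoms of the trifluoroacetyl member stand on the carbon next to that carbonyl carbon; the methoxy oxygen of the methoxycarbonyl member stands on the carbonyl carbon itself.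

Lower means more negative or less positive, and a lower member is named only where the two differ by more than 1.0 kcal/mol; for both members the reaction energy is taken between the separate, relaxed molecules of the two sides, right-hand side less left-hand side; reactants and products keep their gas-phase structures, and the solvent model is applied to these in a single-point calculation; the level B3LYP-D3(BJ)/def2-SVP and electronic energy are common to the four reaction energies.

The trifluoroacetyl member has a reaction energy of -65.9 kcal/mol in the gas phase, the methoxycarbonyl member one of -64.7 kcal/mol; the two differ by 1.2 kcal/mol, with the trifluoroacetyl member the lower.

The reaction energies in a conductor-like polarizable continuum model of toluene are -60.9 kcal/mol (the trifluoroacetyl member) and -60.2 kcal/mol (the methoxycarbonyl member), 0.7 kcal/mol from each other: no lower member is named.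

The methoxycarbonyl member's reaction energy less the trifluoroacetyl member's equals the energy of an exchange on paper, in which the methoxycarbonyl member's reaction runs forwards and the trifluoroacetyl member's backwards.

The step from the gas phase to the conductor-like model of toluene changes the reaction energy of the trifluoroacetyl member by +5.0 kcal/mol and that of the methoxycarbonyl member by +4.5 kcal/mol; with its sign, the difference is +1.2 kcal/mol before and +0.7 kcal/mol after the change, 0.5 kcal/mol apart.

For this class the count runs over 570 pairs, which draw on 377 reactions: signs aside, the median is 3.7 kcal/mol for a reaction energy's shift and 0.8 kcal/mol for a difference's change, and 1.7 kcal/mol bounds the change in eight pairs out of ten; a lower member is named in the gas phase in 447 pairs; in the conductor-like model of toluene that member stays lower in 423, gives way in none, and the call is too close in 24; this pair was itself counted.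

Given a further pair from this class, take the difference as it stands in the gas phase and use that value in the conductor-like model of toluene: eight pairs out of ten stay within 1.7 kcal/mol; the ranking is kept in 423 of 447 ranked pairs; for a single reaction energy the median shift is 3.7 kcal/mol, two times the difference's 0.8 kcal/mol or more; the counts compare one setting with the other and give no verdict on the continuum model.

Held against that rule, this pair's difference changes by 0.5 kcal/mol, within the rule's 1.7 kcal/mol; in the gas phase the lower reaction energy belongs to the trifluoroacetyl member; in the conductor-like model of toluene the call is too close.

How often such an estimate holds was counted on some computed cases of the class; for further cases it may hold less often.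

With the geometries unchanged, a better level, ωB97M-V/def2-TZVP, gives gas-phase reaction energies of -63.5 kcal/mol for the trifluoroacetyl member and -63.6 kcal/mol for the methoxycarbonyl member. By those values the two reaction energies are too close to rank.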